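`FC(F)(F)c1ccc([C:8]#[CH:6])cc1.C[S:3][OH:4]`

The bond to break is O4-H4 in `C[S:3][OH:4]`, and the bonds to make join S3 and H4 to C6 and C8, the two alkyne carbons of `FC(F)(F)c1ccc([C:8]#[CH:6])cc1`. Start with the alkyne. C6 carries a hydrogen of its own. C8 carries the benzene ring, and that ring has the trifluoromethyl group at the position opposite. On the other partner, S3 carries a methyl group and O4, and O4 stays on sulfur in both products. The ring and the trifluoromethyl group are drawn alike on both sides of the reaction. C6-C8 is drawn triple at the start and double at the end, and S3-O4 goes from single to double, whichever way the addition goes. The fork lies in which alkyne carbon takes which atom.

One way is `FC(F)(F)c1ccc([C:8]#[CH:6])cc1.C[S:3][OH:4]>>C[S@@:3]([C:8](c1ccc(C(F)(F)F)cc1)=[CH2:6])=[O:4]`. Here C8-S3 forms, C6-H4 forms and O4-H4 breaks, and the product is `[CH2:6]=[C:8](c1ccc(C(F)(F)F)cc1)[S@:3](C)=[O:4]`, with C6 as a methylene end. The other way is `FC(F)(F)c1ccc([C:8]#[CH:6])cc1.C[S:3][OH:4]>>C[S@:3](/[CH:6]=[CH:8]/c1ccc(C(F)(F)F)cc1)=[O:4]`. Here C6-S3 forms, C8-H4 forms and O4-H4 breaks, and the product is `C[S@@](=O)/C=C/c1ccc(C(F)(F)F)cc1`, with one hydrogen on each alkene carbon. The two products are isomers. Below, the paths go by where sulfur ends up: sulfur at more substituted carbon for the one, sulfur at less substituted carbon for the other.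

Anyone planning this addition has three things to ask. Where does each product lie against the starting pair? How high is the barrier to each? And what differs between the two transition states: how far has the hydrogen moved, how evenly do the bonds change, and where does the charge sit?

Now to the energies: the level is ωB97M-V/def2-TZVP//B3LYP-D3(BJ)/def2-SVP in the gas phase, the energies are given in electronic energy and a barrier is counted from the separated molecules, unless something else is named. The products come before the barriers, and for them the reaction energy in electronic energy between the separate, relaxed molecules of the two sides at ωB97M-V/def2-TZVP//B3LYP-D3(BJ)/def2-SVP in the gas phase on the sulfur at more substituted carbon path, -31.3 kcal/mol, and that on the sulfur at less substituted carbon path, -31.2 kcal/mol, are about the same. Next is the barrier that each path has to pass. Going from the sulfur at more substituted carbon path to the sulfur at less substituted carbon path raises the barrier in electronic energy above the separated molecules at ωB97M-V/def2-TZVP//B3LYP-D3(BJ)/def2-SVP in the gas phase by 2.1 kcal/mol, from 12.4 kcal/mol to 14.5 kcal/mol. In the calculation, the sulfur at more substituted carbon path is favoured over the sulfur at less substituted carbon path, of the paths computed.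

The two transition states are the next thing to look at, and for them the charges are IAO charges and the bond orders are of Wiberg's kind, in the IAO basis, at B3LYP-D3(BJ)/def2-SVP. Taking the changes as a whole, the two paths are about the same in the mean share of their change in bond order that the three forming and breaking bonds have made, the charge on O4 and the charge on H4, all at the transition state. As for the place on the path, the transition state is early in both paths. H4 travels from O4 to carbon on each path, and its transfer is worth a closer look. At the transition state of the sulfur at more substituted carbon path, O4-H4 and C6-H4 are about equally far along, and at the transition state of the sulfur at less substituted carbon path, O4-H4 and C8-H4 are about equally far along.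

How evenly do the bond changes run on each path? The calculation has it that the synchronicity at the transition state of the sulfur at less substituted carbon path, 0.88, is smaller than that at the transition state of the sulfur at more substituted carbon path, 0.95.

Charge comes next, at the two alkyne carbons and then at sulfur. One path shows C6 with a charge of -0.34 e at the transition state of the sulfur at more substituted carbon path and C8 with a charge of -0.03 e. The other path shows C8 with a charge of -0.19 e at the transition state of the sulfur at less substituted carbon path and C6 with a charge of -0.21 e. At sulfur itself, the charge on S3 at the transition state of the sulfur at more substituted carbon path, 0.62 e, is more negative than that at the transition state of the sulfur at less substituted carbon path, 0.65 e.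

The method that supplied the geometries has barriers of its own, and there the barrier in electronic energy above the separated molecules at B3LYP-D3(BJ)/def2-SVP in the gas phase on the sulfur at less substituted carbon path, 9.1 kcal/mol, is higher than that on the sulfur at more substituted carbon path, 6.2 kcal/mol.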